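Let us begin with what the forecaster could see: the structures, the bonds that change, the level of theory and the medium, and no number of the calculation at all. We write the same step on the board, `C[N-:2][N+:3]#[C:9]C(F)(F)F.C/[CH:8]=[CH:4]\[N+](=O)[O-]>>C[N:2]1[N:3]=[C:9](C(F)(F)F)[C@@H:4]([N+](=O)[O-])[C@H:8]1C`, and look at it the same way.

The step drawn here, read from left to right, is a 1,3-dipolar cycloaddition of a nitrile imine to an alkene.

Partner A is `C[N-:2][N+:3]#[C:9]C(F)(F)F`, which bears N2, N3 and C9, and partner B is `C/[CH:8]=[CH:4]\[N+](=O)[O-]`, which bears C4 and C8.

Let us read the labels slowly. N2 carries a methyl group and a formal negative charge, and it is bonded to N3, which carries a formal positive charge. N3 is joined by a triple bond to C9, and C9 carries the trifluoromethyl group. On the other side, C4 and C8 share a double bond; C4 carries the nitro group and C8 carries a methyl group. Two bonds form, C9-C4 and N2-C8. The drawn product has a five-membered ring made of N2, N3, C9, C4 and C8, with a double bond between N3 and C9 and a single bond between C4 and C8.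

From these structures the forecaster mistakenly expected the nitro group to make C4 the electrophilic end of the alkene, when in a nitroalkene that end is the far carbon, here C8. On that mistaken premise the forecaster reasoned that the carbon end of the dipole would attack C4 preferentially, and that C9-C4 would be the more developed bond at the saddle point. The methyl group on C8 should hold back N2-C8 slightly. That carbon-nitrogen bond was expected to be distinctly longer than C9-C4 at the saddle point. For the height of the barrier, the forecaster thought that a reactive dipole meeting a good partner would keep the climb from the complex within bounds. The trifluoromethyl group should reduce the nucleophilicity of the dipole and would raise that climb somewhat. The forecaster concluded that the transition state would be early, since both new bonds would still be long and the new ring would be strongly stabilised.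

Now we turn to the calculation. At the transition state the reacting atoms form a ring of five atoms. The saddle point on this path carries a single imaginary frequency of 311i cm-1.

Take the carbon-carbon contact, where the optimised structure has C9-C4 measuring 2.37 Å at the transition state. The forecast of 2.20 Å for C9-C4 turned out 0.17 Å too short.

At the nitrogen end we find N2-C8 measuring 2.31 Å. The forecast of 2.52 Å for N2-C8 turned out 0.21 Å too long.

The closed ring has C9-C4 measuring 1.50 Å at the product end of the path and N2-C8 measuring 1.47 Å.

Lengths alone leave us wanting a common measure for the two different bonds. Charges are IAO charges and bond orders are Wiberg bond orders in the IAO basis, at B3LYP-D3(BJ)/def2-SVP. How far, then, have the two new bonds come? The saddle point has C9-C4 with a bond order of 0.22 at the transition state and N2-C8 with a bond order of 0.24. C9-C4 has covered 22% of the way to its product bond order, and N2-C8 has covered 24% of the way to its product bond order. On average the two forming bonds stand at 23% of their change in bond order. The blind forecast that the transition state would be early holds: the saddle point is early.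

What about the bonds already on the board? Here the computed structure has C9-N3 with a bond order of 2.05 at the transition state, C4-C8 with a bond order of 1.58 and N2-N3 with a bond order of 1.51.

Let us compare the two new bonds directly. N2-C8 and C9-C4 are about equally far along at the transition state, and along the path N2-C8 and C9-C4 change together. The calculation assigns a synchronicity of 0.95 at the transition state. C9-C4 makes up 55% of the stretching of the two forming bonds in the imaginary mode, and N2-C8 makes up 45% of the stretching of the two forming bonds in the imaginary mode. The path has a single stage.

Now we can ask about energies, and we should fix the convention on the board. The level is ωB97M-V/def2-TZVP//B3LYP-D3(BJ)/def2-SVP in the gas phase, the energies are given in electronic energy with zero-point energy and a barrier is counted from the complex of the two partners, unless something else is named.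

We take the frontier orbitals of the partners, where the gap from the HOMO of partner B to the LUMO of partner A at B3LYP-D3(BJ)/def2-SVP, 6.5 eV, is larger than the gap from the HOMO of partner A to the LUMO of partner B at B3LYP-D3(BJ)/def2-SVP, 4.6 eV.

Then comes the price of reaching the saddle-point shapes. The electronic distortion energy of partner B at B3LYP-D3(BJ)/def2-SVP in the gas phase, 4.2 kcal/mol, is smaller than that of partner A, 11.1 kcal/mol. Once the distorted partners meet, the calculation has an electronic interaction energy of -13.8 kcal/mol between the two distorted partners at the transition state at B3LYP-D3(BJ)/def2-SVP in the gas phase.

Over the whole step we arrive at a reaction energy of -65.5 kcal/mol at ωB97M-V/def2-TZVP//B3LYP-D3(BJ)/def2-SVP in the gas phase, in electronic energy with zero-point energy, between the minima at the two ends of the path.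

That leaves the height of the climb itself. Level after level on the same structures (the saddle point and the minima on both sides, from B3LYP-D3(BJ)/def2-SVP), the barrier in electronic energy with zero-point energy above the complex of the two partners in the gas phase reads 8.0 kcal/mol at B3LYP-D3(BJ)/def2-SVP, 10.4 kcal/mol at B3LYP/6-31G(d), 9.4 kcal/mol at M06-2X/6-31G(d), 8.4 kcal/mol at PBE0-D3(BJ)/def2-TZVP and 10.9 kcal/mol at ωB97M-V/def2-TZVP. The blind forecast of 10.0 kcal/mol for the barrier in electronic energy with zero-point energy above the complex of the two partners at ωB97M-V/def2-TZVP//B3LYP-D3(BJ)/def2-SVP in the gas phase turned out 0.9 kcal/mol too low, which counts as a hit.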